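`[H]/N=[C:3](\N)[CH2:9][C@@H:7](O)[CH:8]=O`

On the board we have one bond to make, C3-C8, and two to break, C7-C8 and C9-C3, in `[H]/N=[C:3](\N)[CH2:9][C@@H:7](O)[CH:8]=O>>O[CH:7]=[CH2:9].[H]/N=[C:3](\N)[CH:8]=O`. Let us read the left-hand side slowly. It is an open chain of four carbons: C3, then C9, then C7, then C8. C3 carries two nitrogens, one doubly bonded and one singly bonded. C9 is a methylene carbon between C3 and C7. C7 is a stereocentre and carries the hydroxyl group. C8 is the aldehyde carbon at the end of the chain, with its oxygen doubly bonded.

Now the right-hand side, where we count two molecules. One holds C7 and C9, with the hydroxyl group still on C7, and here C7-C9 rises to a double bond. The other holds C3 with both its nitrogens, and C8 with its oxygen, now joined to C3. So C8 has changed partners, from C7 to C3, and C9 has parted from C3. The stereocentre at C7 is gone in the drawing. C7, C8 and C9 keep the hydrogens they carry on the left.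

The calculation adds one thing about shape: at the transition state the reacting atoms form a ring of four atoms, C3, C8, C7 and C9. Around that ring, three questions stand open. Where along the path does the transition state lie? How high is it? And do C9-C3 and C7-C8 go in one motion, or one after the other?

We fix our terms now, while the board still holds only structures. What follows is electronic energy at B3LYP-D3(BJ)/def2-SVP in the gas phase wherever nothing else is named, with each barrier counted from the minimum at the reactant end of the path. The charges are IAO charges and the bond orders are of Wiberg's kind, in the IAO basis.

Let us walk along the path and stop on the climb, with our eyes on the three bonds of the ring that are made or broken. 26% into the stretch of the path in which the bonds change, the electronic energy at B3LYP-D3(BJ)/def2-SVP in the gas phase stands at 70.2 kcal/mol above the minimum at the reactant end of the path; C3-C8 is 2.05 Å long (bond order 0.24), C7-C8 is 1.55 Å long (0.89), C9-C3 is 2.00 Å long (0.60).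

Next we look for the top of the climb. The transition state comes at 43% of the stretch of the path in which the bonds change, and judged by how far the bond changes have come, the transition state is central. For its height the calculation has a barrier in electronic energy above the minimum at the reactant end of the path at B3LYP-D3(BJ)/def2-SVP in the gas phase that comes to 82.0 kcal/mol. Right beside it we write a barrier in electronic energy above the minimum at the reactant end of the path at ωB97M-V/def2-TZVP//B3LYP-D3(BJ)/def2-SVP in the gas phase that comes to 83.5 kcal/mol.

Now the two bonds that break, and the question of their sequence. Along the path C7-C8 lags behind C9-C3. On the scale of the path, C9-C3 is half changed at 33% of the stretch of the path in which the bonds change, and C7-C8 is half changed at 54% of that stretch.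

We take one more stop past the top, and read the same three bonds again. 76% into the stretch of the path in which the bonds change, the electronic energy at B3LYP-D3(BJ)/def2-SVP in the gas phase stands at 50.1 kcal/mol above the minimum at the reactant end of the path; C3-C8 is 1.57 Å long (bond order 0.89), C7-C8 is 2.09 Å long (0.20), C9-C3 is 2.36 Å long (0.04). The point at 76% of that stretch is not the path's end: its energy stands 32.6 kcal/mol above the minimum at the product end of the path. The calculation gives a 17.5 kcal/mol reaction energy in electronic energy between the minima at the two ends of the path at B3LYP-D3(BJ)/def2-SVP in the gas phase.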